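The methyl member is drawn as `Cl[C:3]#[N+:5][O-:8].C[C:4]1=[CH:9]CCCC1=O>>C[C@:4]12C(=O)CCC[C@H:9]1[O:8][N:5]=[C:3]2Cl`, and the chloro member as `Cl[C:3]#[N+:5][O-:8].O=C1CCC[CH:9]=[C:4]1Cl>>O=C1CCC[C@@H:9]2[O:8][N:5]=[C:3](Cl)[C@:4]12Cl`.

As drawn, from left to right, either reaction is a 1,3-dipolar cycloaddition of a nitrile oxide to an alkene.

Both members start from the same chloro nitrile oxide, in which C3 carries a chlorine atom and is triply bonded to N5, and N5 is bonded to O8; N5 has the formal positive charge and O8 the negative one. The partner in each is a six-membered cyclic ketone with a ring double bond, C4-C9. C4 is bonded to the carbonyl carbon, and C9 carries a hydrogen. Two bonds form in both members: C3-C4 and O8-C9. No bond is drawn as breaking; C4-C9 drops to a single bond, and C3-N5 drops to a double bond. The one group that is changed is the substituent on C4: a methyl group in the methyl member, a chlorine atom in the chloro member. It stands on an atom of the new bond C3-C4, next to the carbonyl carbon. Each product is bicyclic: a five-membered ring of C3, N5, O8, C9 and C4 shares the C4-C9 bond with the six-membered ketone ring. There C3 keeps its chlorine atom, and C4 keeps its methyl or chloro group.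

The geometries come from the gas phase for both media; all barriers here are electronic energies from one level, B3LYP-D3(BJ)/def2-SVP; at 1.0 kcal/mol or less a gap counts as too close to call; a barrier means, for both members, the height above the separated molecules.

The methyl member comes to a barrier of 2.7 kcal/mol in the gas phase, the chloro member to one of 3.3 kcal/mol; at 0.6 kcal/mol apart the two are too close to call.

The barriers in a conductor-like polarizable continuum model of acetonitrile are 4.7 kcal/mol for the methyl member and 5.8 kcal/mol for the chloro member; between the two lies a gap of 1.1 kcal/mol, the methyl member being the lower.

With the change of medium the methyl member's barrier moves by +2.0 kcal/mol and the chloro member's by +2.5 kcal/mol; taken as the chloro member's barrier less the methyl member's, the gap is +0.6 kcal/mol in the gas phase and +1.1 kcal/mol in the conductor-like model of acetonitrile, a move of 0.5 kcal/mol.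

Taking the counted pairs of the class together, 781 pairs of 884 reactions, barriers move by 1.6 kcal/mol in the median, gaps by 0.3 kcal/mol, each taken without its sign; in eight of ten pairs the gap moves by 0.7 kcal/mol at most; where the gap is called in the gas phase, in 445 pairs, the order holds in the conductor-like model of acetonitrile in 388, turns in 1 and is too close to call in 56; this pair is among those counted.

Should a further pair of this class come up, the gap in the conductor-like model of acetonitrile is usually found within 0.7 kcal/mol of the gap in the gas phase; a single barrier is another matter: its median move, 1.6 kcal/mol, is at least twice the gap's, 0.3 kcal/mol; these numbers are on the change of medium alone, not on how true the continuum model is.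

For this pair the gap's move is 0.5 kcal/mol: within the 0.7 kcal/mol of eight in ten; too close to call in the gas phase, the pair's order is called in the conductor-like model of acetonitrile: the methyl member has the lower barrier.

How often such an estimate holds was counted on some computed cases of the class; for further cases it may hold less often.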